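On seeing the two structures, the forecaster thought of a cycloaddition that closes a ring in one pass. To name the players: partner A is `[O-:9][N+:6]#[C:7]Cl`, which bears N6, C7 and O9, and partner B is `COC(=O)[C:5]#[C:3]C(C)(C)C`, which bears C3 and C5. As drawn, `Cl[C:7]#[N+:6][O-:9].COC(=O)[C:5]#[C:3]C(C)(C)C>>COC(=O)[c:5]1[c:7](Cl)[n:6][o:9][c:3]1C(C)(C)C` joins C7 to C5 and O9 to C3, so that C7-C5 forms and O9-C3 forms, and the product `COC(=O)[c:5]1[c:7](Cl)[n:6][o:9][c:3]1C(C)(C)C` holds a ring of five atoms with the chlorine on C7, the ester group on C5 and the tert-butyl group on C3.

How long would the two new bonds be at the saddle point? The forecaster reasoned that the carbon-carbon contact has the best orbital overlap and should be the tighter of the two. It reasoned that the tert-butyl group stands in the way of the incoming oxygen, and that the oxygen-carbon contact should therefore stay longer. Where on the path would the saddle point lie? The forecaster argued that a product ring gaining stability would make the step strongly exergonic, and that the transition state should therefore sit on the reactant side. How high would the climb be? The forecaster assumed that the frontier-orbital gap would be narrowed by the ester group and the chlorine. It thought that the freedom lost on leaving the complex would add to the free energy, and that the tert-butyl contact would add a further share.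

What has to be known before any of this can be weighed is whether one saddle point joins the two ends at all. On that matter, the path has a single stage, and the saddle point carries a single imaginary frequency of 348i cm-1. The reacting atoms there form a ring of five atoms.

Next comes the geometry, one bond at a time. The optimised saddle point has C7-C5 at 2.30 Å at the transition state. For this carbon-carbon distance, the forecast of 2.20 Å for C7-C5 is 0.10 Å shorter than the calculated value and counts as a hit. What of the contact at oxygen? In the same structure one finds O9-C3 at 2.42 Å. The forecast of 2.48 Å for O9-C3 is 0.06 Å longer than the calculated value and counts as a hit. For scale, the ring once closed shows C7-C5 at 1.44 Å at the product end of the path and O9-C3 at 1.34 Å.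

A distance alone does not say how much bonding is there, and so a measure of bonding has to be fixed: the bond orders are of Wiberg's kind, in the IAO basis and the charges are IAO charges, at B3LYP-D3(BJ)/def2-SVP. By that measure C7-C5 has made 17% of its change in bond order at the transition state, and O9-C3 has made 14% of its change in bond order. Side by side, the bond order of C7-C5 at the transition state, 0.21, and that of O9-C3, 0.17, are about the same. What of the bonds within each partner? The triple bond of partner B appears as C5-C3 with a bond order of 2.52 at the transition state, and partner A has C7-N6 with a bond order of 2.09 and N6-O9 with a bond order of 1.41. Over both new bonds, the two forming bonds have made 15% of their change in bond order on average. As to the place of the saddle point on the path, the blind forecast that the transition state would be early holds: this is an early transition state.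

Which orbitals face each other? Here the gap from the HOMO of partner B to the LUMO of partner A at B3LYP-D3(BJ)/def2-SVP, 6.8 eV, is larger than the gap from the HOMO of partner A to the LUMO of partner B at B3LYP-D3(BJ)/def2-SVP, 6.2 eV. Does charge pass between the molecules? The analysis leaves a net charge of -0.01 e on partner A at the transition state.

Only now can energy be asked about, and a convention is needed: energies are given in free energy (low modes after Grimme, 1 atm) at ωB97M-V/def2-TZVP//B3LYP-D3(BJ)/def2-SVP in the gas phase, unless something else is named, and a barrier is counted from the complex of the two partners. How much is released from end to end? The calculation yields a reaction energy in free energy (low modes after Grimme, 1 atm) between the minima at the two ends of the path at ωB97M-V/def2-TZVP//B3LYP-D3(BJ)/def2-SVP in the gas phase that comes to -85.6 kcal/mol. What does it cost to bend each molecule into the shape it has at the saddle point? In that accounting, the 12.0 kcal/mol of electronic energy to distort partner A, the 6.3 kcal/mol of electronic energy to distort partner B and the electronic interaction energy of -14.8 kcal/mol between them add up to the barrier of 3.5 kcal/mol in electronic energy above the separated molecules at B3LYP-D3(BJ)/def2-SVP in the gas phase. Does a surrounding medium move the figure? One model says that going from the gas phase to the SMD (solvation model based on density) continuum model of acetonitrile at B3LYP-D3(BJ)/def2-SVP, in electronic energy, raises the barrier, counted from the separated molecules, by 2.3 kcal/mol.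

What remains is the height of the climb itself, from the complex. With the same geometries throughout, a second functional gives a 13.6 kcal/mol barrier in free energy (low modes after Grimme, 1 atm) above the complex of the two partners at B3LYP-D3(BJ)/def2-TZVP//B3LYP-D3(BJ)/def2-SVP in the gas phase. The value to be judged is a 15.3 kcal/mol barrier in free energy (low modes after Grimme, 1 atm) above the complex of the two partners at ωB97M-V/def2-TZVP//B3LYP-D3(BJ)/def2-SVP in the gas phase. Against that number, the blind forecast of 24.0 kcal/mol for the barrier in free energy (low modes after Grimme, 1 atm) above the complex of the two partners at ωB97M-V/def2-TZVP//B3LYP-D3(BJ)/def2-SVP in the gas phase lies 8.7 kcal/mol over the calculated value.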